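`[H]/N=[CH:4]\[C:2](C)(C)[C:5](O)=[O:9]`

As drawn, the reactant `[H]/N=[CH:4]\[C:2](C)(C)[C:5](=O)[OH:8]` has a quaternary carbon, C2, at its centre. C2 bears two methyl groups, the imine carbon C4 and the carboxyl carbon C5. C4 carries one hydrogen and is doubly bonded to a nitrogen that has a hydrogen of its own. C5 carries the hydroxyl oxygen O8 and the carbonyl oxygen O9. The two oxygens of the acid group are the point at which the two channels part.

In channel 1, written `[H]/N=[CH:4]\[C:2](C)(C)[C:5](=O)[OH:8]>>C[C:2](C)=[C:5]=O.[H]/N=[CH:4]\[OH:8]`, C4-O8 forms while C2-C4 breaks and C5-O8 breaks. The product side then consists of two molecules, `CC(C)=C=O` and `[H]/N=C\O`. In channel 2, written `[H]/N=[CH:4]\[C:2](C)(C)[C:5](O)=[O:9]>>[H]/N=[CH:4]\[O:9][C:5](O)=[C:2](C)C`, C4-O9 forms and C2-C4 breaks. The atoms remain in one molecule, `[H]/N=[CH:4]\[O:9][C:5](O)=[C:2](C)C`, in which C2-C5 rises to a double bond and C5-O9 drops to a single bond. In both channels the reacting atoms form a ring of four atoms at the transition state.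

From the structures alone, the forecaster reasoned that channel 2 would suffer from poor overlap around a carbon migrating within a tight four-membered arrangement. It thought that the two methyl groups would do little for a carbon that is losing a bond, and that the product would offer no large release of energy. For channel 1 the forecaster argued that the extra bond breaking would be outweighed by assistance from the substituents. The methyl groups were expected to support the developing cumulated carbon, and the nitrogen lone pair was expected to help the imine carbon take up the oxygen. The forecaster expected that channel 1 would have the lower barrier, with a clear gap to the other.

A word on conventions is needed at this point: barriers are counted from the reactant as the data set optimised it on its own; unless something else is named they are given in electronic energy, in the gas phase, at B3LYP-D3/TZVP. The energies are the RGD1 data set's own, at B3LYP-D3/TZVP; the set assigned each saddle point to its reaction with a trained classifier and reports no path followed from any of them at a DFT level; bond orders and charges are ours, at B3LYP-D3(BJ)/def2-SVP on the data set's geometries. On the ranking of the two barriers, the blind forecast that channel 1 would have the lower barrier does not hold: the barrier in electronic energy at B3LYP-D3/TZVP in the gas phase (above the reactant as the data set optimised it on its own) on channel 1, 75.5 kcal/mol, is higher than that on channel 2, 68.5 kcal/mol. As to the size of the separation, the blind forecast of 10.0 kcal/mol for the gap by which channel 1 would lie below the other, both barriers taken in electronic energy at B3LYP-D3/TZVP in the gas phase (above the reactant as the data set optimised it on its own), came out 17.0 kcal/mol too large. In the computed energies channel 2 has the lower barrier of the two channels told here, and the barrier in electronic energy at B3LYP-D3/TZVP in the gas phase (above the reactant as the data set optimised it on its own) of channel 2 lies 7.0 kcal/mol below that of channel 1.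

The energies of the two product sides can be set beside this: the reaction energy in electronic energy at B3LYP-D3/TZVP in the gas phase (between the molecules of the two sides, each as the data set optimised it on its own) on channel 2, 23.7 kcal/mol, is lower than that on channel 1, 33.2 kcal/mol.

What distinguishes the two saddle points is a matter of bond orders and charges, and here by bond order is meant the Wiberg bond order in the IAO basis, by charge the IAO charge, at B3LYP-D3(BJ)/def2-SVP on the data set's geometries. On the position of each saddle point, the transition state is central in both channels. For the fragmentation, on average the three forming and breaking bonds stand at 57% of their change in bond order at the transition state of channel 1. For the shift to the carbonyl oxygen, on average the two forming and breaking bonds stand at 57% of their change in bond order at the transition state of channel 2. Within each saddle point the changing bonds can be compared one with another. In the fragmentation, at the transition state of channel 1, C4-O8 is less advanced than C2-C4, and at the transition state of channel 1, C5-O8 is less advanced than C2-C4. The calculation does not settle how the two bonds to O8 stand relative to one another. For the other saddle point, C2-C4 is further along than C4-O9 at the transition state of channel 2. How evenly the changes are spread is given by a single index: the synchronicity at the transition state of channel 2, 0.59, is smaller than that at the transition state of channel 1, 0.80.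

The charges come next, atom by atom. At the migrating carbon, the charge on C4 at the transition state of channel 1, 0.18 e, and that at the transition state of channel 2, 0.20 e, are about the same. The oxygen that receives it differs between the channels: the calculation assigns a charge of -0.48 e on O8 at the transition state of channel 1, against a charge of -0.54 e on O9 at the transition state of channel 2. At the quaternary carbon, the charge on C2 at the transition state of channel 2, -0.08 e, is more positive than that at the transition state of channel 1, -0.12 e. Which charge on C2 goes with which barrier in this pair? In this pair the lower barrier in electronic energy at B3LYP-D3/TZVP in the gas phase goes with the less negative charge on C2 at the transition state.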